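`C[N:2](O[C:9](O)=[O:3])[C:5]#N`

On N2 of the reactant sit a methyl group, a cyano group whose carbon is C5, and an oxygen that links N2 to C9. C9 carries that linking oxygen, a hydroxyl group and O3, which is joined to it by a double bond. The reactant `CN(C#N)OC(=O)O` is thus a carbonic acid monoester whose ester oxygen stands on nitrogen, and the step as drawn is `C[N:2](O[C:9](O)=[O:3])[C:5]#N>>C[N:2]1O[C:9]1(O)[O:3][C:5]#N`. A class means here the same pattern of bonds that form, break or change their order, between the same elements; its members are steps of two public data sets, computed anew.

Which bonds change at the cyano carbon? N2-C5 breaks and C5-O3 forms. The cyano group therefore passes from the nitrogen to the oxygen O3, and its carbon-nitrogen triple bond stays as drawn.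

Which bonds change at the carbonyl carbon? N2-C9 forms, and C9-O3 drops to a single bond. C9 had three neighbours in the reactant and has four in the product. N2 has three neighbours on both sides, with C9 in the place of C5.

Which atoms take no part? The methyl group on N2 and the hydroxyl group on C9 stay as they are, and the linking oxygen keeps both of its bonds.

How are the reacting atoms arranged at the saddle point? There N2, C9, O3 and C5 form a ring of four atoms.

What is new in the product? `C[N:2]1O[C:9]1(O)[O:3][C:5]#N` holds a three-membered ring of N2, C9 and the linking oxygen. C9 bears the hydroxyl group and O3 outside that ring, O3 bears the cyano group, and N2 bears the methyl group.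

Counted from the minimum at the reactant end of the path: electronic energies, gas phase, geometries from B3LYP-D3(BJ)/def2-SVP throughout.

-0.6 kcal/mol: by so much this step's barrier moves from M06-2X/def2-TZVP, 79.8 kcal/mol, to ωB97M-V/def2-TZVP, 79.2 kcal/mol. Of its class 96 steps are computed alike: for them that move has a median of -0.6 kcal/mol, and eight of ten lie between -2.4 kcal/mol and +0.5 kcal/mol: this step lies inside that span. What to allow for on a next step of this class computed alike: 1.8 kcal/mol around the barrier at M06-2X/def2-TZVP with the class's median added, as in eight of ten or more of these steps. For this step the sum is 79.2 kcal/mol and the barrier at ωB97M-V/def2-TZVP 79.2 kcal/mol: 0.0 kcal/mol apart, within the allowance; without the median added the miss is 0.6 kcal/mol; this step is itself among the 96 steps counted.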